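I start from the drawings and nothing else. `C=[CH:10]C.[H]/[N:5]=[C:14](\N)[CH3:11]>>C=[C:10](C)[NH:5][C:14](N)=[CH2:11].[H][H]` is the first reaction, and `C[NH:6][CH3:4].N[NH:1][CH:3]=O>>N[NH:1][CH3:4].C[NH:6][CH:3]=O` is the second. When propene and the amidine couple and give off a hydrogen molecule, and when dimethylamine and formylhydrazine trade groups, how far apart do the two barriers stand in electronic energy and in free energy, and which stands higher?

I take the first reaction now. Its left side has two molecules. One is propene, three carbons in a row with a double bond at one end. Its middle carbon is C10. C10 carries a methyl group, a methylene end and one hydrogen, H10. The other molecule is an amidine. Its central carbon is C14. C14 bears three groups: a methyl group, an amino group and the nitrogen N5. N5 is joined to C14 by a double bond and carries one hydrogen of its own. The methyl carbon is C11, and one of its three hydrogens is H11.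

Now the right side. H10 and H11 have left their carbons and stand in one hydrogen molecule. H11-H10 forms. C10-H10 breaks. C11-H11 breaks. N5-C10 forms, and it ties the three carbons of propene to the amidine. C14-N5 drops to a single bond. C11-C14 rises to a double bond. The methyl group at C11 is now a methylene end with two hydrogens. The product other than the hydrogen molecule has five carbons and two nitrogens. N5 stands between C10 and C14, with a single bond to each, and it keeps its hydrogen. C10 keeps its methyl group and its methylene end. C14 keeps its amino group. Each of these two carbons now stands in a carbon-carbon double bond. I count what is there at the end that was absent at the start. A hydrogen molecule is new. The link from C10 through N5 to C14 is new. A second carbon-carbon double bond stands where the carbon-nitrogen double bond of the amidine was. At the transition state the reacting atoms form a ring of six atoms: C10, H10, H11, C11, C14 and N5. I walk round it. C10 to H10 breaks, H10 to H11 forms, H11 to C11 breaks, C11 to C14 rises to a double bond, C14 to N5 drops to a single bond, N5 to C10 forms. Every link of that ring changes.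

Now the second reaction. Again two molecules stand on the left. One is dimethylamine: its nitrogen N6 carries a hydrogen and two methyl groups, and one of those methyl carbons is C4. The other is formylhydrazine. Its nitrogen N1 carries a hydrogen, an amino group and the formyl carbon C3. C3 has a double bond to oxygen and one hydrogen. On the right the methyl group C4 stands on N1, and the formyl carbon C3 stands on N6. C4-N6 breaks. N1-C3 breaks. C4-N1 forms. N6-C3 forms. The two groups have traded nitrogens. One product is methylhydrazine, with N1 bearing the methyl group, the amino group and its hydrogen. The other is a formamide whose nitrogen N6 carries one methyl group, its hydrogen and the formyl carbon. Every hydrogen stays on the atom that had it at the start. The oxygen stays on C3 with its double bond. At the transition state the reacting atoms form a ring of four atoms: C4, N6, C3 and N1. Round it the links alternate: C4 to N6 breaks, N6 to C3 forms, C3 to N1 breaks, N1 to C4 forms. Two carbon-nitrogen bonds go and two carbon-nitrogen bonds come.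

Now I put the drawings next to each other. Each has nitrogen at a changing bond. Each closes a ring of reacting atoms at its transition state. That ring has six atoms in the first reaction and four in the second. The first reaction joins the carbons of both partners in one product and sends off a product with no carbon at all. The second reaction leaves carbon in both products. Propene and the amidine shift a double bond from carbon-nitrogen to carbon-carbon. In the swap all four changing bonds are single bonds on both sides of the drawing. Oxygen appears in the second reaction alone. The first reaction has only carbon, nitrogen and hydrogen. I pair them up: in the first reaction a hydrogen is among the atoms whose bonds form or break, in the second reaction none is; both start from two molecules and end as two; the two are paired because their electronic barriers lie within 5.0 kcal/mol, their heavy atoms within three, they share no molecule and are not of one class.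

Each barrier is counted from the separated molecules; all stand at ωB97M-V/def2-TZVP on geometries from B3LYP-D3(BJ)/def2-SVP in the gas phase. A frequency calculation at B3LYP-D3(BJ)/def2-SVP gives the zero-point and thermal terms; the temperature is 298.15 K.

From electronic energy to free energy, the first reaction's barrier in kcal/mol reads 81.7 (electronic energy), 78.1 (zero-point energy added), 77.1 (enthalpy), 90.6 (free energy, harmonic, 1 atm), 88.9 (free energy, low modes after Grimme, 1 M). The barrier of the second reaction, kind by kind, in kcal/mol: 81.4 (electronic energy), 81.7 (with zero-point energy), 80.6 (enthalpy), 94.4 (free energy, harmonic, 1 atm), 92.6 (free energy, low modes after Grimme, 1 M).

At 298.15 K a move of the standard state from 1 atm to 1 M takes 1.9 kcal/mol (RT ln 24.46) off both free-energy barriers: two molecules become one saddle point in each reaction. The low modes' treatment after Grimme moves the first reaction's barrier by about +0.1 and the second's by about +0.1 kcal/mol in the last step, apart from the standard state.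

The two barriers, within 1.0 kcal/mol of each other in electronic energy, lie 3.7 kcal/mol apart in free energy (low modes after Grimme, 1 M), the second reaction's the higher. Step by step, the first reaction's barrier less the second's changes by -3.9 with zero-point energy, by +0.1 on the way to enthalpy, by -0.3 on the way to free energy and by +0.1 kcal/mol in the last step: together -4.0 kcal/mol, from +0.3 kcal/mol in electronic energy to -3.7 kcal/mol in free energy (low modes after Grimme, 1 M); a plus raises the first reaction's barrier against the second's. The largest of the four parts is that of zero-point energy; among pairs of this kind (a hydrogen at the changing bonds in one reaction alone; both from two molecules to two) drawn as this one is, computed alike, in which one step leads at all, it is that step in 81 of every 100. With zero-point energy the first reaction's barrier changes by -3.6 and the second reaction's by +0.3 kcal/mol: the lower step, by 3.9 kcal/mol, is the first reaction's.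

C10-H10 breaks at the middle carbon of propene, the carbon that has the methyl group and the methylene end. I count: the first reaction has twelve modes above 2,500 cm-1 in the two separate molecules and ten at the saddle point; the second has eleven and eleven; in both the first count equals the number of bonds to hydrogen atoms; the first reaction has two such modes fewer at its saddle point and two bonds to hydrogen that break, C10-H10 and C11-H11; the second reaction has none fewer and none that breaks. I split each reaction into stretches of bonds to hydrogen and everything else: the first reaction's zero-point step has -8.5 from the modes above 2,500 cm-1 and +4.9 kcal/mol from all other modes together, the second's -0.1 and +0.4 kcal/mol: the part of the modes above 2,500 cm-1 is the lower in the first reaction, by 8.4 kcal/mol. Propene and the amidine send H10 and H11 off as a molecule of their own: in this pair, as in 88 of 100 of its kind, the lower zero-point step is that of the reaction with a hydrogen among the atoms whose bonds form or break; here every pair of the kind is counted, whichever step leads, and only the two zero-point steps are compared. The modes above 2,500 cm-1 are the stretches of the bonds to hydrogen; in the first reaction the two bonds to hydrogen that break have no such stretch at the saddle point, and these stretches' zero-point energy comes off the barrier; of the 8.4 kcal/mol that the modes above 2,500 cm-1 put between the two zero-point steps, all other modes together take back 4.5 kcal/mol.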